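Let us draw the two molecules side by side: `C=C/[CH:9]=[N+:6](/C)[O-:5]` and `C[C:1](C)=[CH:2][N+](=O)[O-]`. C9 carries a vinyl group and one hydrogen, and its neighbour N6 carries a methyl group and O5. On the other molecule, C1 bears two methyl groups, and C2 bears the nitro group and one hydrogen. Now we write the whole step on the board: `C=C/[CH:9]=[N+:6](/C)[O-:5].C[C:1](C)=[CH:2][N+](=O)[O-]>>C=C[C@H:9]1[N:6](C)[O:5][C@H:2]([N+](=O)[O-])[C:1]1(C)C`. Two bonds form, C9-C1 and O5-C2. C9-N6 drops to a single bond, and C1-C2 drops to a single bond too. The product has a ring of five atoms: C9, N6, O5, C2 and C1. As drawn, from left to right, this step is a 1,3-dipolar cycloaddition of a nitrone to an alkene.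

Two questions stand open. How high is the barrier to this step, and how far does that number differ from one level of theory to another? We work with one set of structures: the saddle point and the minima on both sides were optimised at B3LYP-D3(BJ)/def2-SVP. At that saddle point the reacting atoms form a ring of five atoms, and the shape is endo, with the nitro group as the reference group. Every other level we take up is a single point on those structures.

What follows is electronic energy at B3LYP-D3(BJ)/def2-SVP in the gas phase, with each barrier counted from the separated molecules, wherever nothing else is named. The geometry's own level gives a barrier of 13.8 kcal/mol in electronic energy above the separated molecules at B3LYP-D3(BJ)/def2-SVP in the gas phase. For the whole step, it has a reaction energy of -26.5 kcal/mol in electronic energy between the separate, relaxed molecules of the two sides at B3LYP-D3(BJ)/def2-SVP in the gas phase.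

What do we write down for B3LYP/def2-SVP, with the basis set unchanged? Here the calculation has a barrier of 24.9 kcal/mol in electronic energy above the separated molecules at B3LYP/def2-SVP//B3LYP-D3(BJ)/def2-SVP in the gas phase. The whole step comes to a reaction energy of -16.1 kcal/mol in electronic energy between the separate, relaxed molecules of the two sides at B3LYP/def2-SVP//B3LYP-D3(BJ)/def2-SVP in the gas phase. Going from B3LYP-D3(BJ)/def2-SVP to B3LYP/def2-SVP//B3LYP-D3(BJ)/def2-SVP, in electronic energy in the gas phase, raises the barrier, counted from the separated molecules, by 11.1 kcal/mol.

Now we change the basis set and take B3LYP/6-31G(d). On the board goes a barrier of 24.9 kcal/mol in electronic energy above the separated molecules at B3LYP/6-31G(d)//B3LYP-D3(BJ)/def2-SVP in the gas phase. Beside it we put a reaction energy of -16.6 kcal/mol in electronic energy between the separate, relaxed molecules of the two sides at B3LYP/6-31G(d)//B3LYP-D3(BJ)/def2-SVP in the gas phase. Going from B3LYP-D3(BJ)/def2-SVP to B3LYP/6-31G(d)//B3LYP-D3(BJ)/def2-SVP, in electronic energy in the gas phase, raises the barrier, counted from the separated molecules, by 11.1 kcal/mol.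

Three entries remain, and they share a second functional, each with its own basis set. What stands beside M06-2X/6-31G(d)? The calculation finds a barrier of 13.4 kcal/mol in electronic energy above the separated molecules at M06-2X/6-31G(d)//B3LYP-D3(BJ)/def2-SVP in the gas phase. The whole step comes out at a reaction energy of -38.6 kcal/mol in electronic energy between the separate, relaxed molecules of the two sides at M06-2X/6-31G(d)//B3LYP-D3(BJ)/def2-SVP in the gas phase. Going from B3LYP-D3(BJ)/def2-SVP to M06-2X/6-31G(d)//B3LYP-D3(BJ)/def2-SVP, in electronic energy in the gas phase, moves the barrier, counted from the separated molecules, by 0.4 kcal/mol: the two values count as about the same.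

And for M06-2X/6-311+G(d,p)? We note a barrier of 16.5 kcal/mol in electronic energy above the separated molecules at M06-2X/6-311+G(d,p)//B3LYP-D3(BJ)/def2-SVP in the gas phase. Next to it stands a reaction energy of -34.4 kcal/mol in electronic energy between the separate, relaxed molecules of the two sides at M06-2X/6-311+G(d,p)//B3LYP-D3(BJ)/def2-SVP in the gas phase. Going from B3LYP-D3(BJ)/def2-SVP to M06-2X/6-311+G(d,p)//B3LYP-D3(BJ)/def2-SVP, in electronic energy in the gas phase, raises the barrier, counted from the separated molecules, by 2.7 kcal/mol.

And for M06-2X/def2-TZVP, the last entry? Computed there, we have a barrier of 19.9 kcal/mol in electronic energy above the separated molecules at M06-2X/def2-TZVP//B3LYP-D3(BJ)/def2-SVP in the gas phase. The whole step stands at a reaction energy of -31.2 kcal/mol in electronic energy between the separate, relaxed molecules of the two sides at M06-2X/def2-TZVP//B3LYP-D3(BJ)/def2-SVP in the gas phase. Going from B3LYP-D3(BJ)/def2-SVP to M06-2X/def2-TZVP//B3LYP-D3(BJ)/def2-SVP, in electronic energy in the gas phase, raises the barrier, counted from the separated molecules, by 6.1 kcal/mol.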